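The methoxy member: `CC(C)[C:7]#[N+:4][O-:6].CO[C:5]#[CH:8]>>CO[c:5]1[c:7](C(C)C)[n:4][o:6][cH:8]1`. The methyl member: `CC(C)[C:7]#[N+:4][O-:6].C[C:5]#[CH:8]>>CC(C)[c:7]1[n:4][o:6][cH:8][c:5]1C`. One class holds both reactions shown: taken from left to right as drawn, either one is a 1,3-dipolar cycloaddition of a nitrile oxide to an alkyne.

One group separates the two structures: C5 carries a methoxy group in the methoxy member and a methyl group in the methyl member. On the left-hand side of each reaction stand two separate molecules, a nitrile oxide and an alkyne. In the nitrile oxide an isopropyl group sits on C7, C7 is triply bonded to N4, and N4, with a positive formal charge, is bonded to O6, with a negative one. In the alkyne C5 is triply bonded to C8, which carries a hydrogen. On the right-hand side of each reaction stands one molecule, an uncharged ring of five atoms: O6, N4, C7, C5 and C8. Two bonds are new there, C7-C5 and O6-C8. No bond between labelled atoms is gone: C7-N4 and C5-C8, triple on the left-hand side, appear as double bonds when the ring is drawn with alternating bonds. The changed group sits directly on C5 on both sides: on an alkyne carbon in the left-hand structure, and on the ring atom that holds the new bond C7-C5 in the right-hand one.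

One definition serves both members: right-hand side less left-hand side, taken between the separate, relaxed molecules of the two sides; two reaction energies within 1.0 kcal/mol of each other are too close to call; otherwise the more negative one is named as the lower; reactants and products keep the structures optimised at B3LYP-D3(BJ)/def2-SVP, at whichever level their energy is computed; gas phase and electronic energy are common to the four reaction energies. The methoxy member has a reaction energy of -85.3 kcal/mol at B3LYP-D3(BJ)/def2-SVP, the methyl member one of -79.0 kcal/mol, so that the methoxy member lies 6.3 kcal/mol lower. The reaction energies at B3LYP-D3(BJ)/def2-TZVP are -78.6 kcal/mol (the methoxy member) and -72.6 kcal/mol (the methyl member), so that the methoxy member lies 6.0 kcal/mol lower. The methyl member's reaction energy less the methoxy member's equals the energy of an exchange on paper, in which the methyl member's reaction runs forwards and the methoxy member's backwards. On going from B3LYP-D3(BJ)/def2-SVP to B3LYP-D3(BJ)/def2-TZVP the reaction energy of the methoxy member shifts by +6.7 kcal/mol, the one of the methyl member by +6.4 kcal/mol; the difference was +6.3 kcal/mol and becomes +6.0 kcal/mol: a change of 0.3 kcal/mol. In this class, where 245 pairs of 172 reactions are counted, a pair's difference changes by a median of 0.4 kcal/mol, against 6.1 kcal/mol for a reaction energy alone, both as sizes; in eight pairs out of ten the change is 0.9 kcal/mol or less; of 156 pairs with a lower member at B3LYP-D3(BJ)/def2-SVP, that member is still the lower at B3LYP-D3(BJ)/def2-TZVP in 144, the other one in none, and the call is too close in 12; the pairs counted for the class include this pair. Given a further pair from this class, carry the difference at B3LYP-D3(BJ)/def2-SVP over unchanged; eight times out of ten the difference at B3LYP-D3(BJ)/def2-TZVP lies within 0.9 kcal/mol of that; in 144 of the 156 ranked pairs the lower member stays the same; for a single reaction energy the median shift is 6.1 kcal/mol: at least twice a difference's 0.4 kcal/mol; what is measured is the change of level, not the error of either level. This pair: a change of 0.3 kcal/mol in the difference, within the 0.9 kcal/mol that covers eight pairs in ten; and the methoxy member keeps the lower reaction energy from B3LYP-D3(BJ)/def2-SVP to B3LYP-D3(BJ)/def2-TZVP.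

How often such an estimate holds was counted on some computed cases of the class; for further cases it may hold less often.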